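`C[N:9]=[N+:6]=[N-:5].C[C:1](C)=[CH:3]C=O>>C[N:9]1[N:6]=[N:5][C@H:3](C=O)[C:1]1(C)C`

`C[N:9]=[N+:6]=[N-:5].CC(=O)O[CH:3]=[C:1](C)C>>CC(=O)O[C@H:3]1[N:5]=[N:6][N:9](C)[C:1]1(C)C`

The two reactions drawn here belong to one class: read from left to right, each is a 1,3-dipolar cycloaddition of an azide to an alkene.

One group separates the two cases: the substituent on C3 of the alkene, a formyl group in the formyl member and an acetoxy group in the acetoxy member. Everything else in the drawings is shared. The azide partner in both is methyl azide, whose chain runs N9, N6, N5, with the methyl group on N9. The alkene carbon C1 bears two methyl groups, and C3 bears one hydrogen besides the varied group. In the formyl member that group is attached through its carbonyl carbon, which makes the alkene an unsaturated aldehyde; in the acetoxy member it is attached through its ester oxygen, which makes the alkene an enol ester. In both reactions two bonds form, N9-C1 and N5-C3, and in the same step C1-C3 drops to a single bond and N9-N6 drops to a single bond. The varied group stands directly on C3, an atom that gains a bond, and it stays there unchanged. Each product is a five-membered ring, a triazoline, made up of N9, N6, N5, C3 and C1, with one methyl group on N9, two on C1 and the varied group on C3.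

A gap is called only where it is larger than 1.0 kcal/mol; the kind of energy and the medium stay the same throughout: electronic energy, in the gas phase; a barrier means, for both members, the height above the separated molecules; one set of geometries, from B3LYP-D3(BJ)/def2-SVP, serves both levels.

At B3LYP/def2-SVP, the formyl member has a barrier of 20.3 kcal/mol and the acetoxy member one of 24.2 kcal/mol; the formyl member's is the lower by 3.9 kcal/mol.

At B3LYP-D3(BJ)/def2-SVP one finds a barrier of 12.2 kcal/mol for the formyl member and of 16.3 kcal/mol for the acetoxy member: the formyl member has the lower one, by 4.1 kcal/mol.

Between B3LYP/def2-SVP and B3LYP-D3(BJ)/def2-SVP the two barriers move by -8.1 kcal/mol (the formyl member) and -7.9 kcal/mol (the acetoxy member); taken as the acetoxy member's barrier less the formyl member's, the gap is +3.9 kcal/mol at B3LYP/def2-SVP and +4.1 kcal/mol at B3LYP-D3(BJ)/def2-SVP, a move of 0.2 kcal/mol.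

Across 490 counted pairs of 505 reactions in this class, the same change of level moves a barrier by 7.5 kcal/mol in the median and a pair's gap by 0.6 kcal/mol, sizes without sign; eight of ten gaps move by 1.3 kcal/mol or less; where the gap is called at B3LYP/def2-SVP, in 267 pairs, the order holds at B3LYP-D3(BJ)/def2-SVP in 218, turns in 1 and is too close to call in 48; this pair is among those counted.

For a further pair of this class, the gap at B3LYP/def2-SVP carries over to B3LYP-D3(BJ)/def2-SVP as it is, within 1.3 kcal/mol in eight cases of ten; a barrier by itself moves by 7.5 kcal/mol in the median, at least twice as far as a gap (0.6 kcal/mol); these numbers are on the change of level alone, not on how true either level is.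

Worked on this pair: a move of 0.2 kcal/mol, within the 1.3 kcal/mol that eight of ten keep; the formyl member has the lower barrier at B3LYP/def2-SVP and at B3LYP-D3(BJ)/def2-SVP alike: the order holds.

How often such an estimate holds was counted on some computed cases of the class; for further cases it may hold less often.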